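`CC(=O)[C:2]1=[CH:4][C@H:7]2[CH:3]=[C:10](c3ccccc3)[C@@H:6]1[C:8](=O)[O:5]2`

An acetyl group on C2 and a phenyl group on C10 flank C6, one of the two reacting bridgehead carbons, in the reaction `CC(=O)[C:2]1=[CH:4][C@H:7]2[CH:3]=[C:10](c3ccccc3)[C@@H:6]1[C:8](=O)[O:5]2>>O=[C:8]=[O:5].CC(=O)[c:2]1[cH:6][c:10](-c2ccccc2)[cH:3][cH:7][cH:4]1`. The step drawn here, read from left to right, is a retro-Diels-Alder loss of carbon dioxide from the bicyclic adduct of a 2-pyrone and an alkyne. In the reactant, the bridgeheads C6 and C7 each bear one hydrogen and are joined by three bridges of two atoms. The first bridge is the double bond C2-C4, with C2 bound to C6 and C4, which bears hydrogen, bound to C7. The second is the double bond C10-C3, with C10 bound to C6 and C3, which bears hydrogen, bound to C7. The third is the lactone bridge, in which the carbonyl carbon C8 is bound to C6 and the ring oxygen O5 to C7. Any two of these bridges form a six-membered ring with the bridgeheads. Two bonds break, C6-C8 and C7-O5, and the lactone bridge leaves as carbon dioxide, `O=[C:8]=[O:5]`, in which O5-C8 rises to a double bond. The six remaining ring carbons form the new benzene ring of `CC(=O)[c:2]1[cH:4][cH:7][cH:3][c:10](-c2ccccc2)[cH:6]1`: C6-C10, C6-C2, C3-C7 and C7-C4 gain double-bond character, while C10-C3 and C2-C4, drawn double in the reactant, become bonds of that ring. The acetyl group on C2 and the phenyl group on C10 now stand meta to each other across C6, and C6, C3, C7 and C4 each bear hydrogen. The geometries come from B3LYP-D3(BJ)/def2-SVP; the barriers, electronic energies in the gas phase, count from the reactant at its lowest located minimum. This step's barrier reads 15.0 kcal/mol at B3LYP-D3(BJ)/def2-SVP and 19.5 kcal/mol at ωB97M-V/def2-TZVP, a move by +4.5 kcal/mol. For that change the class's median is +4.8 kcal/mol over 357 steps computed alike; eight of ten lie between +4.3 kcal/mol and +5.3 kcal/mol; this step lies inside that span. For a next step of this class computed alike, add the class's median to its barrier at B3LYP-D3(BJ)/def2-SVP and allow 0.5 kcal/mol either way for the barrier at ωB97M-V/def2-TZVP: the sum lay that near in eight of ten or more of the steps counted. Taken as it is, this step's barrier at B3LYP-D3(BJ)/def2-SVP misses the one at ωB97M-V/def2-TZVP by 4.5 kcal/mol; the sum with the median, 19.8 kcal/mol, is 0.3 kcal/mol off, within the allowance. The 357 steps counted include this step.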